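Student: How high is the barrier when two hydrogens pass from one molecule to the other in a single step, and what does the transition state look like?

The forecaster thought of a double hydrogen transfer on seeing the two structures. Let me set the scene and then retell that reasoning. The two molecules are named as follows: partner A is `[CH2:6]=[NH+:3][CH-:5][NH2:9]`, which bears H3, H9, N3, C5, C6 and N9, and partner B is `C[C:8](=[O:11])O`, which bears C8 and O11. As drawn, N3 carries a formal positive charge and C5 a formal negative one. H3 sits on N3 and H9 on N9. On the other molecule C8 and O11 make up the carbonyl group. The bond H3-N3 breaks and C8-H3 forms. The bond H9-N9 breaks and O11-H9 forms. The products are `[H]/N=C/N=C` and `CC(O)O`.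

The forecaster pictured H3 as a hydride-like hydrogen and H9 as a proton. It reasoned that a positively charged nitrogen gives up such a hydrogen less readily than a carbon would. It expected this to push the barrier up, and it expected the high energy of the charged starting molecule and the pull toward a neutral conjugated product to keep the barrier within bounds. The forecaster assumed that the proton shift to oxygen would be the easy part. It therefore expected H9-N9 to be clearly stretched at the transition state, and it expected C8-H3 to be still noticeably long there. The forecaster judged that the geometry would lie about midway between the two minima, with the carbonyl carbon pyramidalising.

Now to what the calculation has. Begin with the geometry of the saddle point, at the hydrogen that goes to carbon. The optimised structure has a C8-H3 distance of 1.37 Å at the transition state, against a C8-H3 distance of 1.11 Å at the product end of the path. On this length, the blind forecast of 1.45 Å for C8-H3 at the transition state was 0.08 Å too long, which counts as a hit. The bond that H3 leaves stands at an H3-N3 distance of 1.36 Å.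

The other hydrogen comes next. For it the saddle point shows an H9-N9 distance of 1.11 Å, set beside an H9-N9 distance of 1.03 Å at the reactant end of the path. The blind forecast of 1.25 Å for H9-N9 at the transition state was 0.14 Å too long, which counts as a hit. Its new partner is still at an O11-H9 distance of 1.43 Å.

Lengths say only so much about how far a bond has changed, and bond orders help here. A word on definitions: the bond orders are of Wiberg's kind, in the IAO basis and the charges are IAO charges, at B3LYP-D3(BJ)/def2-SVP. For the hydrogen on its way to carbon, C8-H3 stands at 48% of its change in bond order at the transition state, and H3-N3 stands at 53% of its change in bond order. For the hydrogen on its way to oxygen, O11-H9 stands at 30% of its change in bond order, and H9-N9 stands at 30% of its change in bond order. Over the whole set, the four forming and breaking bonds have made 40% of their change in bond order on average. As to where the saddle point lies along the path, the blind forecast that the transition state would be central holds: the transition state is central.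

Electrons move between the molecules as well: partner A has given up 0.37 e of charge at the transition state.

Your question about the height remains. The convention has to be fixed beforehand: barriers are counted from the complex of the two partners; unless something else is named they are given in electronic energy, in the gas phase, at ωB97M-V/def2-TZVP//B3LYP-D3(BJ)/def2-SVP. The step ends with a -9.4 kcal/mol reaction energy in electronic energy between the minima at the two ends of the path at ωB97M-V/def2-TZVP//B3LYP-D3(BJ)/def2-SVP in the gas phase. For the climb, on the geometries optimised at B3LYP-D3(BJ)/def2-SVP, the saddle point's and those of the minima on both sides, the barrier in electronic energy above the complex of the two partners in the gas phase comes to 41.2 kcal/mol at B3LYP-D3(BJ)/def2-SVP, 45.7 kcal/mol at M06-2X/def2-TZVP and 47.2 kcal/mol at ωB97M-V/def2-TZVP. Regarding that height, the blind forecast of 29.0 kcal/mol for the barrier in electronic energy above the complex of the two partners at ωB97M-V/def2-TZVP//B3LYP-D3(BJ)/def2-SVP in the gas phase was 18.2 kcal/mol too low.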